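Notes to self on one ring and four alkynes. The ring partner is `CO[c:9]1[cH:6][cH:8]c(=O)o[cH:2]1`, the same in every member. It has six ring atoms, five carbons and one oxygen. The methoxy group sits on C9, and C9 is bonded to C2. C2 is also bonded to the ring oxygen. At the other end of the ring, C8 is bonded to the carbonyl carbon, and C6 lies between C8 and C9. The alkyne in the first member is `C[C:3]#[C:7]C(F)(F)F`, with a methyl group on C3 and the varying group on C7. The whole reaction as drawn, with labels, is `CO[c:9]1[cH:6][cH:8]c(=O)o[cH:2]1.C[C:3]#[C:7]C(F)(F)F>>CO[C:9]1=[CH:6][C@H:8]2C(=O)O[C@@H:2]1[C:3](C)=[C:7]2C(F)(F)F`.

Two bonds form: C8-C7 and C2-C3. The ring carbons C2 and C8 add across the triple bond, and C6-C9 rises to a double bond in the drawn product. There C2 and C8 are joined by three bridges of two atoms each: C9 and C6, then the ring oxygen and the carbonyl carbon, then C3 and C7. The connectivity is the same in all four members, with C2 always going to the methyl-bearing carbon and C8 always going to the carbon with the varying group.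

What changes is the group directly on the reacting carbon C7. After the trifluoromethyl member come `C[C:3]#[C:7]SC` (methylthio), `C[C:3]#[C:7]Br` (bromo) and `C[C:3]#[C:7]OC` (methoxy). Sorting by the atom bonded to C7 gives carbon, sulfur, bromine and oxygen. The methylthio and methoxy members pair up as drawn, as each has an atom on C7 that carries a methyl group. In the bromo member the group is that single atom. In the trifluoromethyl member the attached carbon carries three fluorines.

What would one guess from the drawings alone? The forecaster reasoned that C2 beside the ring oxygen would be the nucleophilic end of the ring and that C8 beside the carbonyl would be the electrophilic end, a premise that is probably mistaken, at least about C8: those two groups tend to make C2 electrophilic and C8 nucleophilic, though the methoxy group on C9 does enrich C2. On that premise, it reasoned that the barrier should follow how well the polarity of the alkyne suits this fixed pairing. The forecaster argued that the trifluoromethyl group would withdraw strongly and would make C3 the electrophilic end of the triple bond. That member should then have the lowest barrier, with activation and polarity pointing the same way. The forecaster judged that bromine would act in the same sense but more weakly, so the bromo member should come second. The forecaster thought that the methylthio and methoxy groups would act as donors and, on its picture of the ring, would force a mismatched orientation. It reasoned that oxygen would be the stronger and harder donor, so the methoxy member should stand highest. Sulfur was expected to donate less well and to offer polarisability, which should place the methylthio member between bromo and methoxy.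

Time for energies, and one convention to fix for all of them: energies are given in electronic energy at ωB97M-V/def2-TZVP//B3LYP-D3(BJ)/def2-SVP in the gas phase, unless something else is named, and a barrier is counted from the separated molecules.

The blind forecast that the barriers would rise in the order the trifluoromethyl member, the bromo member, the methylthio member and the methoxy member holds as far as the calculation tells them apart: in rising order of the barrier in electronic energy above the separated molecules at ωB97M-V/def2-TZVP//B3LYP-D3(BJ)/def2-SVP in the gas phase: the trifluoromethyl member, 20.2 kcal/mol; the methoxy member, 22.4 kcal/mol, and the bromo member, 23.1 kcal/mol, and the methylthio member, 23.1 kcal/mol, about the same.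

The calculation spreads the series over a range of 2.9 kcal/mol between the lowest and the highest value of the barrier in electronic energy above the separated molecules at ωB97M-V/def2-TZVP//B3LYP-D3(BJ)/def2-SVP in the gas phase in the series. A second set of barriers spans a range of 2.6 kcal/mol between the lowest and the highest value of the barrier in electronic energy above the separated molecules at B3LYP-D3(BJ)/def2-SVP in the gas phase in the series.

Which other quantity changes from member to member? Reaction energy is the one to check now.

In rising order of the reaction energy in electronic energy between the separate, relaxed molecules of the two sides at ωB97M-V/def2-TZVP//B3LYP-D3(BJ)/def2-SVP in the gas phase: the methoxy member, -51.7 kcal/mol; the bromo member, -50.4 kcal/mol; the trifluoromethyl member, -47.8 kcal/mol; the methylthio member, -45.1 kcal/mol.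

On to the transition states. For anything about bond change, one more convention: bond orders are Wiberg bond orders in the IAO basis, at B3LYP-D3(BJ)/def2-SVP. The transition state is early in all four members.

Next, C2-C3, the bond from the ring carbon beside the ring oxygen to the methyl-bearing alkyne carbon. In rising order of the length of C2-C3 at the transition state: the methylthio member, 2.12 Å; the bromo member, 2.22 Å, and the methoxy member, 2.22 Å, and the trifluoromethyl member, 2.24 Å, about the same.

Bond order offers a second view of this bond. In rising order of the share of its change in bond order that C2-C3 has made at the transition state: the trifluoromethyl member, 32%, and the bromo member, 33%, and the methoxy member, 33%, about the same; the methylthio member, 39%.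

How evenly do the two new bonds change? Synchronicity addresses that, and the calculation assigns a synchronicity of 0.92 at the transition state of the trifluoromethyl member and a synchronicity of 0.74 at the transition state of the methylthio member. The other two members carry a synchronicity of 0.86 at the transition state of the bromo member and a synchronicity of 0.87 at the transition state of the methoxy member.

The methylthio member deserves its own look. The two forming bonds have made 31% of their change in bond order on average at the transition state of the methylthio member. For the bond to the carbon that carries sulfur, C8-C7 has covered 23% of the way to its product bond order. At the transition state of the methylthio member, C8-C7 is less advanced than C2-C3.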